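The bonds to be made in `COC(=O)[N-:5][N+:9](C)=[CH2:3].c1cc(C[C:8]#[CH:4])co1>>COC(=O)[N:5]1[N:9](C)[CH2:3][CH:4]=[C:8]1Cc1ccoc1` are C3-C4 and N5-C8. They join the two ends of the chain N5-N9-C3 in `COC(=O)[N-:5][N+:9](C)=[CH2:3]` to the two carbons of the triple bond in `c1cc(C[C:8]#[CH:4])co1`. Along the way C3-N9 drops to a single bond, and C4-C8, drawn triple in the alkyne, is drawn double in the product. The ring closed in `COC(=O)N1C(Cc2ccoc2)=CCN1C` has five atoms, two nitrogens and three carbons.

The second reaction differs in one group. Its alkyne is `[CH:4]#[C:8]CC(F)(F)F`, where a trifluoromethyl group takes the place of the 3-furyl group of `[CH:4]#[C:8]Cc1ccoc1`. The partner that holds N5, N9 and C3 is identical in the two reactions. In both members the varied group stands on the methylene carbon bonded to C8. That methylene carbon takes part in neither new bond, and it separates the group from C8, an atom that takes up a new bond.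

Three questions are open. What does the exchange of groups do to the barrier? Do the two new bonds, N5-C8 and then C3-C4, differ between the members at the transition state? And what charges stand on the two alkyne carbons, C8 and C4, in each member?

For all that follows, the level is ωB97M-V/def2-TZVP//B3LYP-D3(BJ)/def2-SVP in the gas phase, the energies are given in electronic energy and a barrier is counted from the separated molecules, unless something else is named. Turning to the barrier itself, going from the trifluoromethyl member to the 3-furyl member lowers the barrier in electronic energy above the separated molecules at ωB97M-V/def2-TZVP//B3LYP-D3(BJ)/def2-SVP in the gas phase by 1.2 kcal/mol, from 6.5 kcal/mol to 5.3 kcal/mol.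

Now the two transition states. For the quantities that describe them, the charges are IAO charges and the bond orders are of Wiberg's kind, in the IAO basis, at B3LYP-D3(BJ)/def2-SVP. As for their position on the path, the transition state is early in both members. For N5-C8 and then C3-C4, the two members are about the same in the C3-C4 distance, the N5-C8 distance, the charge on C3 and the charge on N5, all at the transition state.

The alkyne carbons remain to be examined, with C8 named ahead of C4 in each case. The 3-furyl member carries a charge of 0.04 e on C8 at the transition state of the 3-furyl member and a charge of -0.28 e on C4. The trifluoromethyl member carries a charge of 0.02 e on C8 at the transition state of the trifluoromethyl member and a charge of -0.26 e on C4.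

For the end of the step, with the ring closed in each member, the reaction energy in electronic energy between the separate, relaxed molecules of the two sides at ωB97M-V/def2-TZVP//B3LYP-D3(BJ)/def2-SVP in the gas phase for the trifluoromethyl member, -69.0 kcal/mol, and that for the 3-furyl member, -70.0 kcal/mol, are about the same. For the method that produced the geometries, the barrier in electronic energy above the separated molecules at B3LYP-D3(BJ)/def2-SVP in the gas phase for the trifluoromethyl member, -0.1 kcal/mol, and that for the 3-furyl member, -0.7 kcal/mol, are about the same.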